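The bonds at stake in `C/[N:8]=[C:3](\O)[N:5](N)[C:4](C)=O>>C[N:8]([C:4](C)=O)/[C:3](O)=[N:5]/N` are C4-N8, which has to be made, and N5-C4, which has to be broken. The class of this step gathers steps that start from one molecule, drawn from a public data set and recomputed at one level, in each of which, as here, a carbon-nitrogen bond forms, a carbon-nitrogen bond breaks, a carbon-nitrogen single bond becomes a double bond and a carbon-nitrogen double bond becomes a single bond. The class takes in which changing bonds share an atom and leaves out all else in a structure; in size the members go up to 9 non-hydrogen atoms.

The reactant is a single open-chain molecule built around C3, a carbon that carries a hydroxyl group and stands between two nitrogen atoms. To N8 it is joined by a double bond, and N8 carries a methyl group as its other substituent. To N5 it is joined by a single bond. N5 has three substituents: C3, an amino group and an acetyl group, attached through its carbonyl carbon, C4. Besides N5, C4 bears a methyl group and a doubly bonded oxygen. As drawn, N8 and C4 are separated by the two atoms C3 and N5, and the step links these two ends directly. At the saddle point, the reacting atoms C3, N5, C4 and N8 form a ring of four atoms. In the product, the acetyl group stands on N8, which now bears it along with the methyl group and C3. N5-C3 rises to a double bond and C3-N8 drops to a single bond, and N5 is left bearing the amino group and C3.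

B3LYP-D3(BJ)/def2-SVP, gas phase, for energies, geometries and harmonic frequencies alike; in this class one molecule passes through the saddle point, and both barriers count from the minimum at the reactant end of the path. A barrier with zero-point energy is the electronic barrier plus the change in the energy that vibrations retain at absolute zero. This step has an electronic barrier of 37.4 kcal/mol; with zero-point energy it stands at 35.9 kcal/mol: a correction of -1.5 kcal/mol. The class is counted over 76 steps: their median correction is -2.2 kcal/mol, and four in five of them fall between -3.1 kcal/mol and -1.5 kcal/mol; the step told here lies at the upper end of that range. To estimate a further step of this class, take 2.2 kcal/mol off its electronic barrier and expect to be within 0.9 kcal/mol, as for at least four in five counted steps. Checked on this step itself: 35.2 kcal/mol from the rule, 35.9 kcal/mol from the calculation, a distance of 0.7 kcal/mol, inside the margin.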